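`C[C@:5]1(c2ccc(Cl)cc2)[CH2:7][CH:4]=[N:1]1`

At the reactant end of the path stands a ring of four atoms: N1, C4, C7 and C5, in that order around it. C4 is joined to N1 by the one double bond of the ring and carries a single hydrogen. C7 is a methylene carbon between C4 and C5. C5 is a quaternary centre: it holds N1, C7, a methyl group and a chlorophenyl group, and it is a stereocentre, drawn with one definite configuration. The step as drawn reads `C[C@:5]1(c2ccc(Cl)cc2)[CH2:7][CH:4]=[N:1]1>>C/[C:5](c1ccc(Cl)cc1)=[N:1]/[CH:4]=[CH2:7]`. As drawn, from left to right, this step is a four-electron ring opening of a 1-azetine.

In the product no ring remains among these four atoms: a chain runs from C7 through C4 and N1 to C5. C5 keeps its methyl and chlorophenyl groups. It now has three neighbours, one of them N1 through a double bond, and it is a stereocentre no longer. One bond breaks, and no bond forms between atoms that were apart. C7-C5 breaks. N1-C5 rises to a double bond, C7-C4 rises to a double bond, and C4-N1 drops to a single bond. The drawing leaves open where the transition state lies and how high it stands.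

Energies and bond orders now come in. Unless something else is named, barriers are counted from the minimum at the reactant end of the path and given in electronic energy, in the gas phase, at B3LYP-D3(BJ)/def2-SVP. Likewise, bond orders are Wiberg bond orders in the IAO basis. The bond to look at along the path is C7-C5. 1% of the way along the stretch of the path in which the bonds change, the electronic energy at B3LYP-D3(BJ)/def2-SVP in the gas phase lies 10.3 kcal/mol above the minimum at the reactant end of the path; C7-C5 measures 1.74 Å (bond order 0.91).

Where does the transition state lie? The transition state lies at 48% of the stretch of the path in which the bonds change. How high is the barrier to breaking C7-C5? The calculation gives a 32.9 kcal/mol barrier at B3LYP-D3(BJ)/def2-SVP in the gas phase, in electronic energy, above the minimum at the reactant end of the path. Beside it stands a 37.6 kcal/mol barrier at ωB97M-V/def2-TZVP//B3LYP-D3(BJ)/def2-SVP in the gas phase, in electronic energy, above the minimum at the reactant end of the path. How far has the bond change come at the transition state? Judged by how far the bond change has come at the transition state, 50% (under 40% early, over 60% late), the transition state is central; the per cent of the stretch says where it lies on the way, which is another measure. Where on the stretch does C7-C5 pass the midpoint of its change? C7-C5 is half changed at 48% of the stretch of the path in which the bonds change. Along the path the bonds change in one stage.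

Once more the bond to look at is C7-C5. 74% of the way along the stretch of the path in which the bonds change, the electronic energy at B3LYP-D3(BJ)/def2-SVP in the gas phase lies 25.0 kcal/mol above the minimum at the reactant end of the path; C7-C5 measures 2.39 Å (bond order 0.20). From the point at 74% of that stretch the energy has 32.8 kcal/mol yet to fall to the minimum at the product end of the path. Computed for the step is a -7.8 kcal/mol reaction energy at B3LYP-D3(BJ)/def2-SVP in the gas phase, in electronic energy, between the minima at the two ends of the path.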